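`C[S@@:8](=O)[O:7][CH2:6][C:9]#[C:5]c1ccc(Cl)cc1`

Question: for the step drawn below, which bonds change, and what barrier and reaction energy does each level of theory give on one set of optimised geometries?

On the left, the sulfur S8 carries a methyl group, a doubly bonded oxygen and the singly bonded oxygen O7. O7 is bonded to the methylene carbon C6, C6 is bonded to the alkyne carbon C9, and the other alkyne carbon, C5, bears the chlorophenyl ring: `C[S@@:8](=O)[O:7][CH2:6][C:9]#[C:5]c1ccc(Cl)cc1>>C[S@@:8](=O)(=[O:7])[C:5](c1ccc(Cl)cc1)=[C:9]=[CH2:6]`. On the right, S8 is bonded to C5 and to both oxygens, while C5 keeps the ring and is joined through C9 to a methylene end. Reading the two sides against each other, the new bond C5-S8 forms and C6-O7 breaks. O7-S8 rises to a double bond, and C9-C6 rises to a double bond. C5-C9, drawn triple on the left, is drawn double on the right.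

As drawn, from left to right, this step is a [2,3] rearrangement of a propargyl sulfinate to an allenyl sulfone.

At the saddle point the reacting atoms form a ring of five atoms: C5, S8, O7, C6 and C9. That saddle point and the minima on both sides were optimised at B3LYP-D3(BJ)/def2-SVP, and every other level here is a single point on those geometries. How high does the saddle point stand, and where does the product lie?

What follows is electronic energy at B3LYP-D3(BJ)/def2-SVP in the gas phase wherever nothing else is named, with each barrier counted from the reactant at its lowest located minimum. The calculation gives a barrier in electronic energy above the reactant at its lowest located minimum at B3LYP-D3(BJ)/def2-SVP in the gas phase that comes to 33.9 kcal/mol. The step comes with a 1.8 kcal/mol reaction energy in electronic energy between the separate, relaxed molecules of the two sides at B3LYP-D3(BJ)/def2-SVP in the gas phase.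

What comes from B3LYP/def2-SVP on these geometries? The calculation yields a barrier in electronic energy above the reactant at its lowest located minimum at B3LYP/def2-SVP//B3LYP-D3(BJ)/def2-SVP in the gas phase that comes to 37.9 kcal/mol. For the two sides it returns a 6.0 kcal/mol reaction energy in electronic energy between the separate, relaxed molecules of the two sides at B3LYP/def2-SVP//B3LYP-D3(BJ)/def2-SVP in the gas phase. Set against B3LYP-D3(BJ)/def2-SVP, B3LYP/def2-SVP//B3LYP-D3(BJ)/def2-SVP raises the barrier, counted from the reactant at its lowest located minimum, by 4.0 kcal/mol, both in electronic energy in the gas phase.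

Now the basis set changes: what does B3LYP-D3(BJ)/def2-TZVP give? Here the computed step has a barrier in electronic energy above the reactant at its lowest located minimum at B3LYP-D3(BJ)/def2-TZVP//B3LYP-D3(BJ)/def2-SVP in the gas phase that comes to 28.2 kcal/mol. Its two sides are separated by a -11.6 kcal/mol reaction energy in electronic energy between the separate, relaxed molecules of the two sides at B3LYP-D3(BJ)/def2-TZVP//B3LYP-D3(BJ)/def2-SVP in the gas phase. Set against B3LYP-D3(BJ)/def2-SVP, B3LYP-D3(BJ)/def2-TZVP//B3LYP-D3(BJ)/def2-SVP lowers the barrier, counted from the reactant at its lowest located minimum, by 5.7 kcal/mol, both in electronic energy in the gas phase.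

Two further functionals remain, each with the same basis set. What does ωB97X-D/def2-TZVP give for this saddle point? On those geometries the step comes out with a barrier in electronic energy above the reactant at its lowest located minimum at ωB97X-D/def2-TZVP//B3LYP-D3(BJ)/def2-SVP in the gas phase that comes to 28.9 kcal/mol. The two sides show a -12.1 kcal/mol reaction energy in electronic energy between the separate, relaxed molecules of the two sides at ωB97X-D/def2-TZVP//B3LYP-D3(BJ)/def2-SVP in the gas phase. Set against B3LYP-D3(BJ)/def2-SVP, ωB97X-D/def2-TZVP//B3LYP-D3(BJ)/def2-SVP lowers the barrier, counted from the reactant at its lowest located minimum, by 5.0 kcal/mol, both in electronic energy in the gas phase.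

And ωB97M-V/def2-TZVP? On the same geometries the calculation arrives at a barrier in electronic energy above the reactant at its lowest located minimum at ωB97M-V/def2-TZVP//B3LYP-D3(BJ)/def2-SVP in the gas phase that comes to 28.5 kcal/mol. The two sides here show a -10.8 kcal/mol reaction energy in electronic energy between the separate, relaxed molecules of the two sides at ωB97M-V/def2-TZVP//B3LYP-D3(BJ)/def2-SVP in the gas phase. Set against B3LYP-D3(BJ)/def2-SVP, ωB97M-V/def2-TZVP//B3LYP-D3(BJ)/def2-SVP lowers the barrier, counted from the reactant at its lowest located minimum, by 5.4 kcal/mol, both in electronic energy in the gas phase.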